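In `C/[N:7]=[N+:1](\C)[N-:2]C(=O)C(F)(F)F.CC(=O)[C:5]#[CH:6]>>CC(=O)[C:5]1=[CH:6][N:2](C(=O)C(F)(F)F)[N:1](C)[N:7]1C` the bonds to be made are N7-C5 and N2-C6, and neither molecule loses a bond outright. The step drawn here, read from left to right, is a 1,3-dipolar cycloaddition of an azimine to an alkyne.

What is the nitrogen molecule? In `C/[N:7]=[N+:1](\C)[N-:2]C(=O)C(F)(F)F` three nitrogens stand in a chain, N7, N1 and N2. N7 carries a methyl group and is joined to N1 by a double bond. N1 carries a second methyl group and the formal positive charge. N2 carries the formal negative charge and a trifluoroacetyl group, whose carbonyl carbon is bonded directly to N2.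

What is the alkyne? In `[CH:6]#[C:5]C(C)=O` C5 and C6 are joined by a triple bond. C5 carries an acetyl group, a ketone carbonyl bonded directly to the triple bond, and C6 carries one hydrogen at the end of the chain.

Which end of the chain meets which carbon? The two outer nitrogens are the atoms that bond to the alkyne. N7, the methyl-bearing end, bonds to C5, the carbon with the acetyl group. N2, the end with the trifluoroacetyl group, bonds to C6, the carbon with the hydrogen.

What happens to the bonds already there? N7-N1 drops to a single bond. C5-C6 drops from a triple to a double bond.

What is new in the product? `CC(=O)[C:5]1=[CH:6][N:2](C(=O)C(F)(F)F)[N:1](C)[N:7]1C` is a five-membered ring of three nitrogens and two carbons, and it has no formal charges. In that ring N7 and N1 each bear a methyl group, N2 bears the trifluoroacetyl group, C5 bears the acetyl group and C6 bears the hydrogen.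

The geometries come from B3LYP-D3(BJ)/def2-SVP; the barriers, electronic energies in the gas phase, count from the complex of the two partners. The two molecules first bind to a complex that lies 14.2 kcal/mol below them at B3LYP-D3(BJ)/def2-SVP; the saddle point lies above that complex and 0.4 kcal/mol below the separated molecules: hence the barriers here count from the complex. The depth of the complex is no sharp number here: in a double-zeta basis close partners borrow each other's basis functions, and that lowers both the complex and the transition state by a few kcal/mol against the separated molecules.

This step's barrier reads 13.8 kcal/mol at B3LYP-D3(BJ)/def2-SVP and 15.2 kcal/mol at B3LYP-D3(BJ)/def2-TZVP, a move by +1.4 kcal/mol. The class's own record, 304 steps computed alike: a median move of +2.2 kcal/mol, eight of ten from +1.6 kcal/mol to +2.8 kcal/mol: this step lies under the lower end of that span. For a next step of this class computed alike: add the class's median to the barrier at B3LYP-D3(BJ)/def2-SVP and allow for 0.6 kcal/mol: in eight of ten or more of these steps the sum lay that near the barrier at B3LYP-D3(BJ)/def2-TZVP. For this step the sum did not come within the allowance: 16.0 kcal/mol, 0.8 kcal/mol from its barrier at B3LYP-D3(BJ)/def2-TZVP; with nothing added the two barriers lie 1.4 kcal/mol apart; this step is one of the 304 steps counted.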